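The forecaster saw the drawn structures and the list of bonds that change. Of the calculation's numbers it saw none. The reaction in front of it was `c1cc([C@@H:1]2[C@@H:7]3[CH:6]=[CH:11][C@@H:2]([CH:10]=[CH:5]3)[CH2:4]2)co1>>[cH:11]1[cH:6][cH:7][cH:5][cH:10][cH:2]1.c1cc([CH:1]=[CH2:4])co1`.

As drawn, from left to right, this step is a retro-Diels-Alder loss of an alkene from a bicyclooctadiene to an arene.

What does the drawing itself hold? C7 and C2 are bridgeheads, and three bridges join them. C6 and C11 form one bridge with a double bond, C5 and C10 form a second with a double bond, and C1 and C4 form a third with a single bond. C1 carries the furan ring, and C4 is a methylene carbon. Two bonds break, C7-C1 and C2-C4. The carbons C2, C10, C5, C7, C6 and C11 stay in one ring and leave as `c1ccccc1`. C1 and C4 leave with the furan ring as `[CH2:4]=[CH:1]c1ccoc1`. C4-C1 rises to a double bond.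

How high should the barrier be? The forecaster reasoned that the new benzene ring would be the main driving force. It thought that cleaving two carbon-carbon single bonds at once would still be costly. It expected the entropy of one molecule loosening into two to trim the free-energy barrier.

How should the two breaking bonds compare? The forecaster reasoned that the furan ring would delocalize radical character on C1. It expected C7 to be allylic within the forming ring. It thought that stretching C2-C4 would put character on an unsubstituted methylene carbon. It concluded that C7-C1 would be the longer bond at the transition state.

Where on the path should the transition state lie? The forecaster pictured both bonds roughly midway between an intact single bond and full separation. It judged that the transition state should be central.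

Now the energies. The level is PBE0-D3(BJ)/def2-SVP//B3LYP-D3(BJ)/def2-SVP in the gas phase and the energies are given in free energy (harmonic, 1 atm), unless something else is named; a barrier is counted from the minimum at the reactant end of the path. For the step as drawn, the calculation gives a -10.6 kcal/mol reaction energy in free energy (harmonic, 1 atm) between the minima at the two ends of the path at PBE0-D3(BJ)/def2-SVP//B3LYP-D3(BJ)/def2-SVP in the gas phase. The climb to the transition state comes out as a 27.9 kcal/mol barrier in free energy (harmonic, 1 atm) above the minimum at the reactant end of the path at PBE0-D3(BJ)/def2-SVP//B3LYP-D3(BJ)/def2-SVP in the gas phase. The blind forecast of 35.0 kcal/mol for the barrier in free energy (harmonic, 1 atm) above the minimum at the reactant end of the path at PBE0-D3(BJ)/def2-SVP//B3LYP-D3(BJ)/def2-SVP in the gas phase came out 7.1 kcal/mol too high.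

Next, the lengths of the two breaking bonds. The optimised structures have C7-C1 measuring 1.59 Å at the reactant end of the path and C7-C1 measuring 2.22 Å at the transition state. The forecast of 2.30 Å for C7-C1 came out 0.08 Å too long, which counts as a hit.

The other breaking bond starts with C2-C4 measuring 1.57 Å at the reactant end of the path and stands with C2-C4 measuring 1.97 Å at the transition state. The forecast of 2.02 Å for C2-C4 came out 0.05 Å too long, which counts as a hit.

By bond order is meant the Wiberg bond order in the IAO basis, by charge the IAO charge, at B3LYP-D3(BJ)/def2-SVP. What do the bonds look like by that measure at the saddle point? The two breaking bonds show a C7-C1 bond order of 0.40 at the transition state and a C2-C4 bond order of 0.55. In the carbon ring, the calculation has a C7-C6 bond order of 1.22 and a C6-C11 bond order of 1.67. The bond between the two departing carbons shows a C4-C1 bond order of 1.35. C7-C1 has made 57% of its change in bond order, and C2-C4 has made 42% of its change in bond order. The two breaking bonds have made 50% of their change in bond order on average. The blind forecast that the transition state would be central holds: the transition state is central.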